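`CO/[CH:7]=[CH:2]/[CH2:9][O:4][C:1](N(C)C)=[CH2:8]`

How far along its path does the saddle point of this rearrangement lie, and does that go with its class?

Start with the ring of six reacting atoms at the saddle point, a chair made up of C1, O4, C9, C2, C7 and C8, and keep the reaction as drawn beside it: `CO/[CH:7]=[CH:2]/[CH2:9][O:4][C:1](N(C)C)=[CH2:8]>>CO[C@@H:7]([CH2:8][C:1](N(C)C)=[O:4])[CH:2]=[CH2:9]`.

As drawn, from left to right, this step is a Claisen-type [3,3]-sigmatropic rearrangement of an allyl vinyl or allyl aryl ether, sulfide or amine.

Now walk along the reactant, `[CH2:8]=[C:1]([O:4][CH2:9]/[CH:2]=[CH:7]/OC)N(C)C`, which is an open chain. C8 is a terminal methylene carbon, double-bonded to C1. C1 carries three things: that methylene, a dimethylamino group through its nitrogen, and O4. O4 is an ether oxygen that links C1 to C9. C9 is a methylene carbon, single-bonded to C2. C2 bears one hydrogen and is double-bonded to C7. C7 bears one hydrogen and a methoxy group, and the oxygen of that group lies outside the six reacting atoms. So the reacting atoms run in a chain, with C8 and C7 at its two ends and a carbon-carbon double bond at each end.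

Next, the bonds. C8-C7 forms, joining the two ends of that chain. O4-C9 breaks, in the middle of it. One bond forms and one breaks, and four more change their order. C1-O4 rises to a double bond, and C8-C1 drops to a single bond. C9-C2 rises to a double bond, and C2-C7 drops to a single bond. Trace the ring at the saddle point and you go from C8 to C1, on to O4, C9, C2 and C7, and back to C8 through the forming bond.

The product, `[CH2:9]=[CH:2][C@H:7]([CH2:8][C:1](=[O:4])N(C)C)OC`, is again an open chain. O4 is now the carbonyl oxygen of a dimethylamide group at C1. C8 is a methylene carbon between C1 and C7. C2 and C9 make up a terminal vinyl group on C7. C7 is a stereocentre as drawn, bearing the methoxy group, one hydrogen, C8 and C2.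

What sits on the reacting atoms is then easy to list. C1 bears the nitrogen of the dimethylamino group, and C7 bears the methoxy group; neither of those two bonds changes as drawn. C8 and C9 carry two hydrogens each, and C2 carries one.

Counted from the minimum at the reactant end of the path, the energies are electronic, at B3LYP-D3(BJ)/def2-SVP in the gas phase; how far a bond has come is measured by the share made of its change in Wiberg bond order from end to end of the path. 19.2 kcal/mol up to the saddle point, -24.7 kcal/mol from end to end of the path. At the saddle point C8-C7 measures 2.44 Å (bond order 0.27) and O4-C9 measures 1.96 Å (bond order 0.40). On the mean the two forming and breaking bonds have come 42% of their way at the saddle point; the 2,117 steps of its class computed alike show a median of 44%, eight of ten between 37% and 54%: this step lies inside that span. Halved at the median of their reaction energies, -16.3 kcal/mol, these steps show a median of 41% at the saddle points of the more downhill half and of 46% in the other half: in this class the bonds have come less far at the saddle points of the more downhill steps; this step is of the more downhill half. Three classes computed alike, in the order of their median reaction energies, each with that median and with the median of how far the bonds have come at its saddle points: a 1,3-dipolar cycloaddition of an azomethine imine to an alkyne, 57 steps: -58.7 kcal/mol, 24%; this step's class, 2,117 steps: -16.3 kcal/mol, 44%; a Nazarov cyclisation, 34 steps: -2.8 kcal/mol, 45%. In this step's class the bonds have come within 10 points of the class's median in eight of ten or more of the steps: so much to allow for on a next step of the class; less far the more downhill that next step is.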